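The question asks how the reaction `CC(=O)[CH:9]=[N+:8]=[N-:7].COC[C:4](C)=[S:6]>>COC[C@@:4]1(C)[N:7]=[N:8][C@@H:9](C(C)=O)[S:6]1` runs from its two reactants to the ring, and which bonds change on the way.

Start at the reacting atoms of `CC(=O)[CH:9]=[N+:8]=[N-:7]`. C9 carries one hydrogen and an acetyl group and is double bonded to N8, which bears the formal positive charge; N7, at the end of the chain, bears the formal negative charge. In `COC[C:4](C)=[S:6]`, C4 carries a methyl group and a methoxymethyl group and is double bonded to S6. The step drawn here, read from left to right, is a 1,3-dipolar cycloaddition of a diazo compound to a thiocarbonyl group.

The drawn product `COC[C@@:4]1(C)[N:7]=[N:8][C@@H:9](C(C)=O)[S:6]1` holds a ring of five atoms: C4, N7, N8, C9 and S6. The ring carries the acetyl group on C9, and the methyl and methoxymethyl groups on C4. Two bonds form, C9-S6 and N7-C4. So the terminal nitrogen binds the carbon of the carbon-sulfur double bond, and the sulfur binds the carbon that bears the acetyl group. C9-N8 drops to a single bond, and S6-C4 drops to a single bond. N8 and N7 are drawn double bonded on both sides of the arrow.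

The structures leave open how high the path climbs, where on it the transition state lies, and how the two new bonds progress. For the numbers that come now, unless something else is named, an energy here is an electronic energy at B3LYP-D3(BJ)/def2-SVP in the gas phase, and a barrier is counted from the complex of the two partners. Likewise, by bond order is meant the Wiberg bond order in the IAO basis, by charge the IAO charge.

Where does the transition state lie? The transition state comes at 45% of the stretch of the path in which the bonds change. At that place the atoms to watch are C9, S6, N7 and C4: at 45% of the stretch of the path in which the bonds change the electronic energy at B3LYP-D3(BJ)/def2-SVP in the gas phase is 11.1 kcal/mol above the complex of the two partners, with C9-S6 at 2.46 Å (bond order 0.34), N7-C4 at 2.14 Å (0.36).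

How high is the climb? The calculation gives a barrier of 11.1 kcal/mol in electronic energy above the complex of the two partners at B3LYP-D3(BJ)/def2-SVP in the gas phase. Beside it stands a barrier of 12.9 kcal/mol in electronic energy above the complex of the two partners at ωB97M-V/def2-TZVP//B3LYP-D3(BJ)/def2-SVP in the gas phase.

How far have the two forming bonds come at the transition state? The two forming bonds have made 35% of their change in bond order at the transition state, on average: by that measure (under 40% early, over 60% late) it is early; where it lies on the way, in per cent of the stretch, is another measure. Which of the two new bonds has come further there? N7-C4 and C9-S6 are about equally far along at the transition state.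

Do C9-S6 and N7-C4 change one after the other, or together? Along the path C9-S6 and N7-C4 change together. In numbers, C9-S6 reaches half of its change at 56% of the stretch of the path in which the bonds change, and N7-C4 reaches half of its change at 56% of that stretch. The path runs in one stage.

Look again at S6 and N7: at 100% of the stretch of the path in which the bonds change the electronic energy at B3LYP-D3(BJ)/def2-SVP in the gas phase is 12.9 kcal/mol below the complex of the two partners, with C9-S6 at 1.95 Å (bond order 0.89), N7-C4 at 1.54 Å (0.93). The point at 100% of that stretch is not the path's end: its energy stands 2.7 kcal/mol above the minimum at the product end of the path. The step as a whole has a reaction energy in electronic energy between the minima at the two ends of the path at B3LYP-D3(BJ)/def2-SVP in the gas phase that comes to -15.6 kcal/mol. On the same geometries the more reliable ωB97M-V/def2-TZVP gives this step a reaction energy of -23.7 kcal/mol.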